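What has to be made and what has to be broken when this open chain closes: `c1ccc([C:2](=[O:7])[N-:6][N+:1]#[C:8]c2cccnc2)cc1>>c1ccc(-[c:2]2[o:7][c:8](-c3cccnc3)[n:1][n:6]2)cc1`?

The step drawn here, read from left to right, is a ring closure of an N-acyl nitrile imine to a 1,3,4-oxadiazole.

Begin with the bonds. C8-O7 forms, and it is the one new bond of the step. Nothing breaks outright: every pair of atoms joined in the reactant is still joined in the product. Three existing bonds change their order. C2-O7 drops to a single bond. N6-C2 rises to a double bond. C8-N1, a triple bond in the reactant, drops to a double bond, reading the product in a drawing with localised double bonds.

Now the molecule that carries these changes. The reactant is neutral overall and bears two formal charges on neighbouring atoms: N6 has the negative charge and N1 the positive one. Its reacting chain runs O7, C2, N6, N1, C8, five atoms in a row. At one end stands the carbonyl group: C2 is joined to O7 by a double bond, to N6 by a single bond, and it carries an unsubstituted phenyl ring. O7 is bonded to C2 alone. At the other end, C8 is joined to N1 and carries a pyridine ring, attached at a ring carbon separated from the ring nitrogen by one further carbon.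

Joining O7 to C8 closes the chain into a five-membered ring, and reactant and product are isomers. In the product O7 bears two carbons, C2 and C8, the formal charges are gone, and N1 and N6 are adjacent ring nitrogens. C2 carries the phenyl ring and C8 the pyridine ring.

In this class one molecule passes through the saddle point; level, geometries and harmonic frequencies: B3LYP-D3(BJ)/def2-SVP, gas phase; both barriers count from the reactant at its lowest located minimum.

Vibrations keep half a quantum each even at absolute zero: the zero-point energy; its change on the way to the saddle point goes into the barrier.

In electronic energy 6.1 kcal/mol, with zero-point energy 5.7 kcal/mol: this reaction's correction comes to -0.4 kcal/mol.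

In the 97 reactions counted for this class the median correction is -0.4 kcal/mol, four in five from -0.5 kcal/mol to -0.3 kcal/mol.

For a further reaction of the class: its electronic barrier less 0.4 kcal/mol, margin 0.1 kcal/mol: enough in at least four of five counted reactions.

Here: 6.1 kcal/mol less 0.4 kcal/mol leaves 5.7 kcal/mol, against 5.7 kcal/mol computed: 0.0 kcal/mol apart, inside the margin.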